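`[CH:1]#[N+:9][NH-:2].CC[N:7]=[C:8](C)C`

The ring of atoms in which the bonds change runs through C1, N9, N2, C8 and N7, in the reaction `[CH:1]#[N+:9][NH-:2].CC[N:7]=[C:8](C)C>>CC[N:7]1[CH:1]=[N:9][NH:2][C:8]1(C)C`. At the saddle point these reacting atoms form a ring of five atoms.

As drawn, from left to right, this step is a 1,3-dipolar cycloaddition of a nitrile imine to an imine.

What does the first molecule bring to that ring? The species `[CH:1]#[N+:9][NH-:2]` is the nitrile imine, an open chain of three heavy atoms, C1, N9 and N2. C1 is its carbon end: it carries one hydrogen and is joined to N9 by a triple bond. N9, the middle atom, carries the formal positive charge and no hydrogen, and a single bond links it to N2. N2 is the nitrogen end, with one hydrogen and the formal negative charge. Hydrogen is the only substituent on this chain.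

What does the second molecule bring? The species `CC[N:7]=[C:8](C)C` is the imine, and its reacting atoms are the two ends of a double bond, N7 and C8. N7 carries an ethyl group. C8 carries two methyl groups and no hydrogen.

Which bonds form, and between which atoms? Two bonds form. C1-N7 joins the carbon end of the chain to the imine nitrogen, so the carbon with its one hydrogen meets the nitrogen with its ethyl group. N2-C8 joins the nitrogen end of the chain to the imine carbon, so the nitrogen with its one hydrogen meets the carbon with its two methyl groups.

What happens to the bonds already there? As drawn, none of them breaks. N7-C8 drops to a single bond. The triple bond C1-N9 appears in the product as a double bond.

What stands at the end? The product `CC[N:7]1[CH:1]=[N:9][NH:2][C:8]1(C)C` is a neutral five-membered ring with both formal charges gone. Its ring runs N7, C1, N9, N2, C8 and back to N7. N7 keeps the ethyl group, C8 keeps the two methyl groups, and C1 and N2 each keep their hydrogen.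

At B3LYP-D3(BJ)/def2-SVP in the gas phase: electronic energies, counted from the complex of the two partners; a bond's progress is the share made of its change in Wiberg bond order between the path's two ends. 7.8 kcal/mol is the barrier, -51.5 kcal/mol the reaction energy. The saddle point in numbers: C1-N7 2.02 Å (bond order 0.35) and N2-C8 2.86 Å (bond order 0.06). 18%: so far, on the mean, the two forming bonds have come at the saddle point; over 39 steps of the class, computed alike, the median is 21%, and the middle eight tenths run from 19% to 24%: this step lies at the lower edge of that span, within a point of its end. Halved at the median of their reaction energies, -52.4 kcal/mol, these steps show a median of 20% at the saddle points of the more downhill half and of 22% in the other half: 2 points apart, the more downhill half the less far along, but step by step the tie is weak (a correlation of +0.39 between reaction energy and progress; under +0.50): in this class the two halves do not part clearly; this step is of the less downhill half. Taken class by class, 154 classes computed alike: the classes' saddle points lie at a median of 26% in the third with the most downhill median reaction energies (-108.0 kcal/mol to -35.0 kcal/mol), 39% in the middle third, 51% in the third at the uphill end (-10.0 kcal/mol to +38.3 kcal/mol); this step's class, at -52.4 kcal/mol, belongs to the first third; for related steps textbooks know this direction, the more downhill the earlier the saddle point, as the Hammond postulate. On a next step of this step's class allow for 3 points to either side of the class's median: eight of ten or more of its steps lie within that.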